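How high is the barrier when this copper hydride meets the alkene it carries? Let us start with the drawing.

`[CuH:1]<-1<-2(<-[P](c3ccccc3[P]2(C)C)(C)C)<-[CH:4](=[CH2:3]1)CN1[C@H](c2c(CC1)cccc2)C1CCCCC1>>[Cu:1]<-1(<-[P](c2c(cccc2)[P]1(C)C)(C)C)[CH2:3][CH2:4]CN1CCc2ccccc2[C@@H]1C1CCCCC1`

In kind, the step is an insertion of an alkene into a copper-hydrogen bond that leaves copper on the end carbon. Read the left side first. Cu1 holds H1 and, side-on, the alkene C3-C4. At the start Cu1 carries bis(dimethylphosphino)benzene. That ligand grips the metal through both phosphorus atoms, which sit on neighbouring carbons of its benzene ring.

Now the substrate, which is the part a medicinal chemist looks at first. C3 is the end carbon of the alkene. C4 carries a methylene bonded to the nitrogen of a tetrahydroisoquinoline. That ring system has a cyclohexyl group on the stereocentre next to the nitrogen, and the same carbon is bonded to the fused benzene ring.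

A neural network potential named OrbMol v2 provided both geometries and energies; the potential was trained to reproduce ωB97M-V/def2-TZVPD, and a small network, taught at that level on copper hydride insertions that leave copper on the inner carbon and on like steps at other metals, but on none that leave copper on the end carbon, corrected both geometries and energies. The drawing leaves some questions open, and I will take them in turn. Which carbon of the alkene takes H1? In the drawing C4-H1 forms while Cu1-H1 and Cu1-C4 break. Can the addition run the other way round? The direction of addition was set by the drawing and not found by the calculation, and the direction with Cu1 on C4 is not told here. Is the alkene the only group the hydride can reach? Whether the hydride would take another group of the molecule first was not examined. Which spin state goes with the complex? The complex was taken as a singlet throughout.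

Now the shape, beginning with the atoms around the metal. Cu1-H1 runs from 1.59 Å in the starting form to 1.63 Å at the top of the barrier. Over the same stretch, in the starting form Cu1-C4 is 2.20 Å, at the top of the barrier 2.12 Å. The alkene bond C3-C4 is the next one to watch. In the starting form C4-C3 is 1.36 Å, at the top of the barrier 1.42 Å. The new bond comes last. At the top of the barrier C4-H1 measures 1.64 Å.

In the final form Cu1 is bonded to C3 and to both phosphorus atoms, and C4 is a methylene carrying the former H1. The tetrahydroisoquinoline and its cyclohexyl group stay as drawn. Bond lengths at the end are left out, as too few were checked.

That leaves the energies. The scale is gas-phase electronic energy, from the starting minimum. The answer to the opening question is a climb of 12.6 kcal/mol to the saddle point. A single starting conformer underlies the barrier. The step ends 10.5 kcal/mol below its start. One last note for your file. The electronic energies contain no zero-point energy, while a hydrogen moves in this step.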